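Seeing `COC(OC)[CH2:8][OH:5].C[N:7]=[CH2:6]>>COC(OC)[CH:8]=[O:5].C[NH:7][CH3:6]`, the forecaster thought of two hydrogens crossing from one molecule to the other in a single event. As drawn, from left to right, this step is an uncatalysed transfer of two hydrogens from an alcohol to an imine. The drawing shows what has to change. On the left, C8 carries H8 and the hydroxyl oxygen O5, and O5 carries H5; the neighbouring carbon bears two methoxy groups. The other molecule has a double bond between C6 and N7, with a methyl group on N7. The bonds H8-C8 and O5-H5 break, while H8-C6 and H5-N7 form. C8-O5 rises to a double bond, and C6-N7 drops to a single bond. On the right, C8 is the carbon of a carbonyl group, still joined to the carbon with the two methoxy groups, and N7 carries the former H5 and two methyl groups, one of them built from C6 and H8. Partner A is `COC([CH2:8][OH:5])OC`, which bears H8, O5, C8 and H5, and partner B is `[CH2:6]=[N:7]C`, which bears C6 and N7.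

The forecaster reasoned that two bonds must break at once in a neutral array. It reasoned that the passage of H8 between two carbons should be the costly event. The forecaster concluded that these two costs would set the height of the barrier. The forecaster assumed that the two sides of the step would lie close in energy. It inferred that the transition state should be central, with both hydrogens about midway. The forecaster thought that the transfer of H5 to N7 would run somewhat ahead of the transfer of H8. The forecaster pictured H5 as still closer to O5 than to N7. The forecaster expected the O5-H5 bond to be clearly stretched all the same.

The calculation can now be followed along the same atoms. The saddle point of this step carries a single imaginary frequency of 1012i cm-1, and along the path the bonds change in one stage. Of the stretching of the four forming and breaking bonds in the imaginary mode, O5-H5 makes up 39%. The hydroxyl hydrogen is the natural place to begin. The computed path has O5-H5 at 0.98 Å at the reactant end of the path and O5-H5 at 1.37 Å at the transition state. The forecast of 1.15 Å for O5-H5 came out 0.22 Å too short. On the nitrogen side, the optimised structures give H5-N7 at 1.02 Å at the product end of the path and H5-N7 at 1.14 Å at the transition state. The forecast of 1.30 Å for H5-N7 came out 0.16 Å too long. Between its two carbons, H8 shows H8-C8 at 1.26 Å and H8-C6 at 1.54 Å. The ends of the path have H8-C8 at 1.11 Å at the reactant end of the path and H8-C6 at 1.12 Å at the product end of the path.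

Distances alone leave the electronic side of these bonds open. By bond order is meant the Wiberg bond order in the IAO basis, by charge the IAO charge, at B3LYP-D3(BJ)/def2-SVP. On the donating side, the bond order of H8-C8 at the transition state, 0.60, is larger than that of O5-H5, 0.29. On the receiving side, the bond order of H5-N7 at the transition state, 0.60, is larger than that of H8-C6, 0.32. The two heavy-atom bonds stand with C8-O5 with a bond order of 1.27 at the transition state and C6-N7 with a bond order of 1.46. O5-H5 has covered 64% of the way to its product bond order, and H5-N7 has covered 62% of the way to its product bond order. For the carbon-bound hydrogen, H8-C8 has covered 36% of the way to its product bond order, and H8-C6 has covered 34% of the way to its product bond order. The step has a synchronicity of 0.81 at the transition state. On average the four forming and breaking bonds stand at 49% of their change in bond order at the transition state. The blind forecast that the transition state would be central holds: the saddle point is central.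

Charge offers another view of the same structures. C8 carries -0.04 e on C8 at the reactant end of the path and then 0.06 e on C8 at the transition state. N7 carries -0.21 e on N7 at the reactant end of the path and then -0.27 e on N7 at the transition state. Across the pair, partner A has taken up 0.04 e of charge at the transition state, and partner B has given up 0.04 e of charge at the transition state. Frontier orbitals give one further view of the two molecules. The gap from the HOMO of partner A to the LUMO of partner B at B3LYP-D3(BJ)/def2-SVP, 6.5 eV, is smaller than the gap from the HOMO of partner B to the LUMO of partner A at B3LYP-D3(BJ)/def2-SVP, 8.0 eV.

The energies remain. Unless the sentence names something else, read every energy as enthalpy at M06-2X/def2-TZVP on geometries from B3LYP-D3(BJ)/def2-SVP in the gas phase and every barrier as measured from the separated molecules. The step comes with a -1.1 kcal/mol reaction energy at M06-2X/def2-TZVP//B3LYP-D3(BJ)/def2-SVP in the gas phase, in enthalpy, between the separate, relaxed molecules of the two sides. The next question is what each molecule pays to reach the geometry of the saddle point. The electronic distortion energy of partner A at B3LYP-D3(BJ)/def2-SVP in the gas phase, 62.1 kcal/mol, is larger than that of partner B, 8.8 kcal/mol. Opposing these costs stands an electronic interaction energy of -52.7 kcal/mol between the two distorted partners at the transition state at B3LYP-D3(BJ)/def2-SVP in the gas phase. The 62.1 kcal/mol of electronic energy to distort partner A, the 8.8 kcal/mol of electronic energy to distort partner B and the electronic interaction energy of -52.7 kcal/mol between them add up to the barrier of 18.2 kcal/mol in electronic energy above the separated molecules at B3LYP-D3(BJ)/def2-SVP in the gas phase. For the enthalpy, the calculation arrives at a barrier of 26.6 kcal/mol at M06-2X/def2-TZVP//B3LYP-D3(BJ)/def2-SVP in the gas phase, in enthalpy, above the separated molecules. The blind forecast of 33.0 kcal/mol for the barrier in enthalpy above the separated molecules at M06-2X/def2-TZVP//B3LYP-D3(BJ)/def2-SVP in the gas phase came out 6.4 kcal/mol too high.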